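`O=C1CC[N+:7](=[CH2:9])[N-:4]1.O=[N+]([O-])[CH:2]=[CH2:5]`

Which bonds have to be made and which broken among N7, C9, C5, C2 and N4 in `O=C1CC[N+:7](=[CH2:9])[N-:4]1.O=[N+]([O-])[CH:2]=[CH2:5]>>O=C1CC[N:7]2[CH2:9][CH2:5][C@@H:2]([N+](=O)[O-])[N:4]12`? The step drawn here, read from left to right, is a 1,3-dipolar cycloaddition of an azomethine imine to an alkene. Two bonds form, C9-C5 and N4-C2. C9-N7 drops to a single bond, and C5-C2 drops to a single bond. The azomethine imine `O=C1CC[N+:7](=[CH2:9])[N-:4]1` is a five-membered ring of two nitrogens, a carbonyl carbon and two methylene carbons. In it N4 carries the negative formal charge and is bonded to the carbonyl carbon, while N7 carries the positive formal charge and holds the methylene end C9 by a double bond. The alkene `O=[N+]([O-])[CH:2]=[CH2:5]` is nitroethene: C2 bears the nitro group and one hydrogen, and C5 is its methylene end. The product `O=C1CC[N:7]2[CH2:9][CH2:5][C@@H:2]([N+](=O)[O-])[N:4]12` is one molecule of two fused five-membered rings that share the bond between the two nitrogens. One ring is the old one with its carbonyl group; the other is new and runs from N7 through C9, C5 and C2 to N4. In the product N7 and N4 carry no formal charge, and each has three single bonds. C2 is a stereocentre as drawn, with the nitro group, a hydrogen, N4 and C5 as its four substituents. One set of geometries, optimised at B3LYP-D3(BJ)/def2-SVP, serves both levels; reaction energies are differences between the separate, relaxed molecules of the two sides; all energies are electronic energies in the gas phase. For this step the calculation gives a reaction energy of -45.8 kcal/mol at M06-2X/def2-TZVP and of -48.7 kcal/mol at ωB97M-V/def2-TZVP; the shift is -2.9 kcal/mol. Over 494 counted steps of this class, shifts run from -3.5 kcal/mol to -2.4 kcal/mol in eight cases of ten, with a median of -2.9 kcal/mol; this step is among those counted and lies inside that span. For a further step of this class, the estimate of the reaction energy at ωB97M-V/def2-TZVP is the value at M06-2X/def2-TZVP less 2.9 kcal/mol, usually to within 0.6 kcal/mol, that span's farthest reach from its median; such a margin covers the move from one level to the other and says nothing of the error left at the second. On this step -45.8 kcal/mol less 2.9 kcal/mol gives -48.7 kcal/mol, which is the value computed at ωB97M-V/def2-TZVP to the tenth; the rule aside, 2.9 kcal/mol separates the value at M06-2X/def2-TZVP from the value at ωB97M-V/def2-TZVP.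

How often such an estimate holds was counted on some computed cases of the class; for further cases it may hold less often.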